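`C[CH2:9]C.N[CH:8]=[O:1]`

Notes on one step, for later use. On the propane side the reacting carbon is C9, the central carbon of the chain: two methyl groups sit on it, along with H9 and one further hydrogen. On the formamide side the reacting carbon is C8, which carries an amino group and one hydrogen and is double-bonded to O1. The step as drawn is `C[CH2:9]C.N[CH:8]=[O:1]>>C[CH:9](C)[C@H:8](N)[OH:1]`. Steps of two public data sets, computed anew, with the same pattern of forming, breaking and order-changing bonds between the same elements make up its class.

Neither molecule carries a formal charge, and no third molecule is drawn. The hydrogen that moves starts on a saturated carbon, and its new partner is the carbonyl oxygen of formamide. Four bonds change: two form, one breaks and one changes order. C9-H9 breaks, and H9 takes up its new place on O1, so H9-O1 forms. C9-C8 forms, so the two heavy-atom skeletons are joined. C8-O1 drops to a single bond. The bond from C8 to the amino nitrogen appears on neither side of the change, and neither do the methyl groups on C9 or the hydrogen on C8. At the saddle point the reacting atoms make a ring of four atoms, running C9, H9, O1, C8: two carbons, one hydrogen and one oxygen.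

The product is `C[CH:9](C)[C@H:8](N)[OH:1]`. New in it are the carbon-carbon link and a hydroxyl group. C9 now bears two methyl groups, one hydrogen and C8, which makes it the central carbon of an isopropyl group. C8 now bears that isopropyl group, the amino group, the hydroxyl oxygen and one hydrogen: four different substituents, drawn with one definite configuration.

On geometries from B3LYP-D3(BJ)/def2-SVP throughout: electronic energies in the gas phase, with barriers from the separated molecules.

82.9 kcal/mol at B3LYP/def2-SVP, 78.3 kcal/mol at B3LYP-D3(BJ)/def2-SVP: this step's barrier moves by -4.6 kcal/mol between the two.

The class's own record, 89 steps computed alike: a median move of -4.8 kcal/mol, eight of ten from -6.6 kcal/mol to -3.8 kcal/mol: this step lies inside that span.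

A next step of this class computed alike: its barrier at B3LYP/def2-SVP plus the class's median, give or take 1.8 kcal/mol, is what to expect at B3LYP-D3(BJ)/def2-SVP: it held in eight of ten or more of these steps.

On this step itself 82.9 kcal/mol with the median added gives 78.1 kcal/mol, 0.2 kcal/mol from the 78.3 kcal/mol at B3LYP-D3(BJ)/def2-SVP: within that allowance; with nothing added the two barriers lie 4.6 kcal/mol apart; this step is itself among the 89 steps counted.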